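Start with what sits on the reacting atoms in `C[CH:6]=[C:7]=O.Clc1ccccc1[CH:3]=[O:5]>>C[C@@H:6]1[C:7](=O)[O:5][C@H:3]1c1ccccc1Cl`. C6 carries a methyl group and one hydrogen, and it is double-bonded to C7. C7 is the central carbon of the ketene: it has the double bond to C6 on one side, a double bond to an unlabelled oxygen on the other, and no other substituent. The second partner is an aldehyde. C3 bears one hydrogen and a benzene ring, and it is double-bonded to O5, which has no other neighbour. The benzene ring has a chlorine on the carbon right next to the ring carbon that holds C3.

Now the product as drawn. It has a four-membered ring, a beta-lactone, and walking round it goes C6, C7, O5, C3 and back to C6. So C6-C3 forms and C7-O5 forms, and these are the two new bonds. C6-C7 drops to a single bond, and C3-O5 drops to a single bond. The unlabelled oxygen stays on C7, now as the carbonyl oxygen of the lactone, and O5 is the ring oxygen. The methyl group stays on C6 and the chlorinated benzene ring stays on C3, so these two neighbouring ring carbons are stereocentres in the drawn product. Every atom of the two reactants ends up in the product, and neither side is drawn with a formal charge.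

How high is the barrier for this step?

Energies are electronic, at B3LYP-D3(BJ)/def2-SVP; the barrier is counted from the complex of the two partners; each number in a solvent rests on single points at the gas-phase geometries and is set against the gas phase; 0.5 kcal/mol or less counts as about the same. For this step the calculation gives a barrier of 20.7 kcal/mol in the gas phase. The conductor-like model lowers the barrier by 2.8 kcal/mol in acetonitrile and lowers it by 1.4 kcal/mol in toluene. SMD lowers the barrier by 3.0 kcal/mol in acetonitrile and lowers it by 1.5 kcal/mol in toluene. For each solvent the two continuum models, the conductor-like one and SMD, give barriers within 0.5 kcal/mol of each other. Charges are IAO charges. The labelled atoms are C6 and C7 of the ketene and C3 and O5 of the aldehyde: C6-C3 and C7-O5 form, and C6-C7 and C3-O5 each drop to a single bond. At the transition state the labelled atoms bear 0.21 e less charge, signs aside, than at the reactant end of the path. Of every 100 steps computed alike whose labelled atoms bear over 0.10 e less charge, signs aside, at the transition state, acetonitrile in the conductor-like model lowers the barrier in 30, leaves it about the same in 35 and raises it in 35: this step is one of the 30 with the lower barrier; in SMD acetonitrile lowers this step's barrier.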